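On the board we write `CN[C:11](=O)/[C:2]([OH:9])=[CH:4]/O>>[H]/[O+:9]=[C-:2]\[CH:4](O)[C:11](=O)NC`, the first reaction, and under it `CNc1n[nH:3][cH:1][cH:6]1>>CNC1=N[NH+:3]=[C-:1][CH2:6]1`, the second reaction. Which of the two barriers stands higher, that of the amide group's shift from carbon to carbon in the enediol or that of the hydrogen's shift from carbon to carbon in the pyrazole, and how wide is the gap between them in electronic energy and in free energy?

We start with the open chain. The reactant `CN[C:11](=O)/[C:2]([OH:9])=[CH:4]/O` has an amide at one end and an enediol at the other. The amide nitrogen bears a methyl group and one hydrogen, and the carbonyl carbon is C11. C11 is bonded to C2, one end of a carbon-carbon double bond. C2 also bears the hydroxyl oxygen O9. The other end of the double bond is C4, which bears one hydrogen and a hydroxyl group of its own. We count the bonds to hydrogen while we are here. There are three in the methyl group, one on nitrogen, one on C4 and one on each hydroxyl oxygen, seven altogether.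

Now we move the amide group over by one carbon. C11-C2 breaks and C11-C4 forms, one bond of each kind. The nitrogen, its methyl group and the carbonyl oxygen ride along untouched. C2-C4 drops to a single bond, and C2-O9 rises to a double bond. In the product `[H]/[O+:9]=[C-:2]\[CH:4](O)[C:11](=O)NC` C4 is a saturated carbon with four neighbours: its hydrogen, its hydroxyl oxygen, the amide carbon C11 and C2. C2 is left with two neighbours, C4 and O9, and is drawn with a negative formal charge. O9, still holding its hydrogen, is drawn with a positive one. Every hydrogen sits on the atom where it started.

Now the ring compound, `CNc1n[nH:3][cH:1][cH:6]1`. It is a pyrazole with a methylamino group. The ring has five members, three carbons and two nitrogens side by side. N3 is the ring nitrogen that bears a hydrogen. Next to it stands C1 with the hydrogen H1, and next to C1 stands C6 with a hydrogen of its own. C6 in turn is bonded to the carbon that carries the methylamino group, and that carbon closes the ring through the other nitrogen. We count the bonds to hydrogen here too. There are three in the methyl group, one on the amino nitrogen, one on N3, one on C1 and one on C6, again seven.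

H1 steps from C1 to the neighbouring C6. C1-H1 breaks and C6-H1 forms, one bond of each kind. In the product `CNC1=N[NH+:3]=[C-:1][CH2:6]1` C6 is a saturated ring carbon with two hydrogens. C1 keeps two neighbours, N3 and C6, and is drawn with a negative formal charge. N3, still holding its hydrogen, is drawn doubly bonded to C1 and carries a positive formal charge. The ring stays closed, and the methylamino group stays where it was.

We step back and look at both drawings. In each, something moves from one carbon to the carbon next door. In each, the carbon left behind has two neighbours and a drawn negative charge, beside a positively drawn heteroatom that holds a hydrogen. In each, three of the four named atoms form a ring at the saddle point, and a bond that changes lies outside that ring. The differences are plain too. One molecule is a chain with three oxygens, the other a ring with three nitrogens and no oxygen. The positive neighbour is an oxygen in the chain and a nitrogen in the ring. The traveller is a whole amide group in one case and a single atom in the other. Reading the two drawings against each other, in the second reaction a hydrogen is among the atoms whose bonds form or break, in the first reaction none is; both start from one molecule and end as one.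

Each barrier is counted from the minimum at the reactant end of the path; all stand at ωB97M-V/def2-TZVP on geometries from B3LYP-D3(BJ)/def2-SVP in the gas phase. Temperature 298.15 K; zero-point and thermal terms from a frequency calculation at B3LYP-D3(BJ)/def2-SVP. From electronic energy to free energy, the first reaction's barrier in kcal/mol reads 66.6 (electronic energy), 65.1 (zero-point energy added), 64.7 (enthalpy), 65.5 (free energy, harmonic, 1 atm), 65.5 (free energy, low modes after Grimme, 1 M). The second reaction's barrier in kcal/mol: electronic energy 65.2; with zero-point energy 62.1; enthalpy 62.1; free energy (harmonic, 1 atm) 62.1; free energy (low modes after Grimme, 1 M) 62.1. From 1 atm to 1 M neither free-energy barrier moves: in each reaction one species becomes one saddle point. The low modes' treatment after Grimme moves the first reaction's barrier by about -0.1 and the second's by about 0.0 kcal/mol in the last step, apart from the standard state.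

For the hydrogen shift and the amide shift side by side, adding zero-point energy moves the second reaction's barrier by -3.1 and the first reaction's by -1.5 kcal/mol: the second reaction's step is the lower by 1.6 kcal/mol. We counted the bonds to hydrogen off the drawings, and in the calculation above 2,500 cm-1 the first reaction has seven modes in the reactant and seven at the saddle point, the second seven and six; in both the first count equals the number of bonds to hydrogen atoms. Sorting the stretches of the bonds to hydrogen from all the rest, of the two zero-point steps the modes above 2,500 cm-1 give -0.4 in the first reaction and -4.7 kcal/mol in the second, 4.3 kcal/mol apart, the lower in the second reaction; all other modes together give -1.1 in the first and +1.6 kcal/mol in the second. With a hydrogen on the move in the pyrazole and an amide carbon on the move in the enediol, the zero-point step is the lower where a hydrogen is among the atoms whose bonds form or break, as in 79 of 100 pairs of this kind. In the second reaction the bond to hydrogen that is being broken has lost its stiff stretch at the saddle point: that motion has become the way over the barrier; half a quantum of a stretch near 3,000 cm-1, some 4 kcal/mol, is no longer there to be paid. Set beside other migrations of a carbon group, the first reaction's zero-point step, -1.5 kcal/mol, lies between the first and the last tenth of the 665 reactions from one molecule with no hydrogen among the atoms whose bonds form or break, whose changing bonds close a ring of three: median -1.8, first and last tenth -2.6 and -1.0 kcal/mol. The pyrazole's hydrogen shift has a company of its own: among the 830 reactions from one molecule, where a hydrogen goes from carbon to carbon, the zero-point step has a median of -3.7 and its first and last tenth at -5.2 and -2.7 kcal/mol: the second reaction's, -3.1 kcal/mol, lies between these two tenths. Back to the question we asked of the amide shift and the hydrogen shift: in electronic energy the first reaction's barrier is the higher by 1.4 kcal/mol, in free energy (low modes after Grimme, 1 M) by 3.4 kcal/mol: the gap has grown by 2.0 kcal/mol.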